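`C=CC[N+:9](=[CH2:2])[O-:5].C[C:8]#[CH:4]>>C=CC[N:9]1[CH2:2][CH:4]=[C:8](C)[O:5]1`

`C=CC[N+:9](=[CH2:2])[O-:5].CO[C:8]#[CH:4]>>C=CC[N:9]1[CH2:2][CH:4]=[C:8](OC)[O:5]1`

The two reactions shown share their class: either one, taken from left to right as drawn, is a 1,3-dipolar cycloaddition of a nitrone to an alkyne.

The single change between the two structures is the group on C8: a methyl group in the methyl member, a methoxy group in the methoxy member. On the left-hand side of each reaction stand two molecules. One is a nitrone, in which N9 bears a positive formal charge, an allyl group and O5, which carries the negative formal charge, and is joined by a double bond to the methylene carbon C2. The other is a terminal alkyne with a triple bond between C4, which bears hydrogen, and C8. On the right-hand side stands one neutral molecule with a five-membered ring, running N9, C2, C4, C8, O5 and back to N9. Two bonds are new in it, C2-C4 and O5-C8. No bond of the left-hand side is gone outright: C2-N9 drops to a single bond, and C4-C8, triple on the left, is a double bond on the right. The changed group stands directly on C8, an atom whose bonds change, on both sides of each reaction. In the methyl member its carbon is bonded to C8, in the methoxy member its oxygen; on the right-hand side that oxygen and O5 are both bonded to C8.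

Reaction energies are ranked with their signs, the more negative being the lower, and not ranked at 1.0 kcal/mol or less apart; the level B3LYP-D3(BJ)/def2-SVP and electronic energy are common to the four reaction energies; both reaction energies are defined alike: the difference between the separate, relaxed molecules of the two sides, with the left-hand side subtracted; the same structures, those optimised in the gas phase, are used in both media. In the gas phase the methyl member shows a reaction energy of -51.6 kcal/mol, the methoxy member one of -59.8 kcal/mol: the methoxy member is lower in reaction energy by 8.2 kcal/mol. For the reaction energy in a conductor-like polarizable continuum model of acetonitrile the calculation returns -46.1 kcal/mol for the methyl member and -54.3 kcal/mol for the methoxy member, so that the methoxy member lies 8.2 kcal/mol lower. The methoxy member's reaction energy less the methyl member's equals the energy of an exchange on paper, in which the methoxy member's reaction runs forwards and the methyl member's backwards. From the gas phase to the conductor-like model of acetonitrile, +5.5 kcal/mol is the shift of the methyl member's reaction energy and +5.5 kcal/mol that of the methoxy member's: the difference stays at -8.2 kcal/mol, the same to the tenth. For 301 pairs from 307 reactions of the class, the median shift of a reaction energy is 5.4 kcal/mol in size, the median change of a difference 0.4 kcal/mol; eight in ten differences change by 1.0 kcal/mol or less; for the 193 pairs that can be ranked in the gas phase, the ranking in the conductor-like model of acetonitrile is the same in 174, reversed in none and too close to call in 19; this pair is part of that count. On a further pair from this class, the difference in the conductor-like model of acetonitrile can be put equal to the one in the gas phase, a rule that is off by 1.0 kcal/mol or less eight times out of ten; of the 193 ranked pairs the ranking survives in 174; for a single reaction energy the median shift is 5.4 kcal/mol, two times the difference's 0.4 kcal/mol or more; what is measured is the change of medium, not the error of the continuum model. In this pair the difference is the same to the tenth at both settings, within the rule's 1.0 kcal/mol; the methoxy member stays the lower member, in the gas phase and in the conductor-like model of acetonitrile.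

How often such an estimate holds was counted on some computed cases of the class; for further cases it may hold less often.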